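In `C[C:3](F)=[C:5]=O.C[C:2](F)=[C:9]=O>>C[C@:3]1(F)[C:5](=O)[C@@:2](C)(F)[C:9]1=O`, a methyl group and a fluorine sit on C3 in the molecule on the left, and a methyl group and a fluorine sit on C2 in the molecule on the right. Next to those atoms stand C5 and C9, and each of these carries one oxygen and no other substituent. C3 is doubly bonded to C5, and C5 is doubly bonded to its oxygen; C2, C9 and the oxygen on C9 are linked in the same way. Both reactants are the same molecule, `CC(F)=C=O`, and the labels alone tell them apart. The step drawn here, read from left to right, is a [2+2] cycloaddition of two ketenes to a cyclobutane-1,3-dione.

Which atoms join? Two bonds form. The new bond C3-C9 links the carbon bearing methyl and fluorine in one molecule to the carbon bearing oxygen in the other. The new bond C5-C2 makes the opposite link, from the carbon bearing oxygen in the left molecule to the carbon bearing methyl and fluorine in the right one.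

What becomes of the old double bonds? C3-C5 drops to a single bond, and C2-C9 drops to a single bond. Each oxygen stays doubly bonded to its carbon as drawn, and each methyl group and fluorine stays on its carbon.

What is new in the product? It holds a four-membered carbon ring, running C3, C5, C2, C9. The drawing fixes the configuration at C3 and at C2.

Barriers from the complex of the two partners, in electronic energy, in the gas phase, on geometries optimised at B3LYP-D3(BJ)/def2-SVP. From the separated molecules this step's barrier at B3LYP-D3(BJ)/def2-SVP reads -1.0 kcal/mol: the minus sign means that the saddle point lies below them; they first bind to a complex 6.0 kcal/mol below them, and from that complex the barriers here are counted. The depth of the complex is no sharp number here: in a double-zeta basis close partners borrow each other's basis functions, and that lowers both the complex and the transition state by a few kcal/mol against the separated molecules. From B3LYP-D3(BJ)/def2-SVP to B3LYP-D3(BJ)/def2-TZVP this step's barrier goes from 5.0 kcal/mol to 6.5 kcal/mol: by +1.5 kcal/mol. Among the 102 steps of its class computed alike the median move is +1.1 kcal/mol; between +0.2 kcal/mol and +1.9 kcal/mol lie eight of ten: this step lies inside that span. For a next step of this class computed alike: add the class's median to the barrier at B3LYP-D3(BJ)/def2-SVP and allow for 0.9 kcal/mol: in eight of ten or more of these steps the sum lay that near the barrier at B3LYP-D3(BJ)/def2-TZVP. On this step itself 5.0 kcal/mol with the median added gives 6.1 kcal/mol, 0.4 kcal/mol from the 6.5 kcal/mol at B3LYP-D3(BJ)/def2-TZVP: within that allowance; with nothing added the two barriers lie 1.5 kcal/mol apart; this step is itself among the 102 steps counted.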